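Bonds to make and break in `C1COC(/[C:4](=[O+:7]/[O-:5])[CH:6]2OCCO2)O1>>C1COC([C:4]([O:7][OH:5])=[C:6]2OCCO2)O1`: H6-O5 forms and H6-C6 breaks. As drawn, from left to right, this step is a 1,4-shift of a hydrogen from the syn alkyl group of a carbonyl oxide to its end oxygen.

Reading the left side first. C4 carries O7, and O7 carries O5, with the formal plus on O7 and the formal minus on O5. The drawing also has two five-membered rings, each holding two oxygens. C4 is bonded to one ring carbon in each of them. C6 is one of those two carbons, and it bears H6. On the right side the formal charges are gone and O5 bears the former H6. C6-C4 rises to a double bond. C4-O7 drops to a single bond.

The drawing leaves the energies open. How high is the saddle point above the reactant? How does that number depend on the method applied to the same geometries? What does a continuum solvent do to it? And where does the step end up?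

Note to self: the barrier of one saddle point can be quoted as several numbers, all correct. Convention first: the level here is ωB97M-V/def2-TZVP//B3LYP-D3(BJ)/def2-SVP in the gas phase and the kind of energy electronic energy, save where another is named; a barrier is measured from the reactant at its lowest located minimum. The calculation assigns this step a barrier above the reactant at its lowest located minimum, in electronic energy at ωB97M-V/def2-TZVP//B3LYP-D3(BJ)/def2-SVP in the gas phase that comes to 22.3 kcal/mol.

Now the other levels, same structures. Side by side, on the geometries optimised at B3LYP-D3(BJ)/def2-SVP, the saddle point's and those of the minima on both sides, the barrier in electronic energy above the reactant at its lowest located minimum in the gas phase comes to 22.7 kcal/mol at B3LYP-D3(BJ)/def2-SVP, 24.9 kcal/mol at B3LYP-D3(BJ)/6-31G(d), 24.3 kcal/mol at M06-2X/6-31G(d), 22.9 kcal/mol at ωB97X-D/def2-SVP and 22.3 kcal/mol at ωB97M-V/def2-TZVP.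

Worth writing the offsets down one at a time, to keep them straight. With B3LYP-D3(BJ)/def2-SVP as the reference, B3LYP-D3(BJ)/6-31G(d)//B3LYP-D3(BJ)/def2-SVP gives a barrier, counted from the reactant at its lowest located minimum, that is 2.2 kcal/mol higher, in electronic energy in the gas phase. Likewise, with B3LYP-D3(BJ)/def2-SVP as the reference, M06-2X/6-31G(d)//B3LYP-D3(BJ)/def2-SVP gives a barrier, counted from the reactant at its lowest located minimum, that is 1.6 kcal/mol higher, in electronic energy in the gas phase. Last of the three, with B3LYP-D3(BJ)/def2-SVP as the reference, ωB97X-D/def2-SVP//B3LYP-D3(BJ)/def2-SVP moves the barrier, counted from the reactant at its lowest located minimum, by no more than 0.2 kcal/mol, which counts as about the same, in electronic energy in the gas phase.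

Continuum solvent comes next. There are four entries to note, two models for each of two solvents. The barrier, counted from the reactant at its lowest located minimum, rises by 1.1 kcal/mol on the way from the gas phase into a conductor-like polarizable continuum model of acetonitrile, at B3LYP-D3(BJ)/def2-SVP, in electronic energy. With the second model for that solvent, the barrier, counted from the reactant at its lowest located minimum, moves by 0.8 kcal/mol, which counts as about the same, on the way from the gas phase into the SMD (solvation model based on density) continuum model of acetonitrile, at B3LYP-D3(BJ)/def2-SVP, in electronic energy. Switching solvent, the barrier, counted from the reactant at its lowest located minimum, moves by 0.6 kcal/mol, which counts as about the same, on the way from the gas phase into a conductor-like polarizable continuum model of toluene, at B3LYP-D3(BJ)/def2-SVP, in electronic energy. Switching the model once more, the barrier, counted from the reactant at its lowest located minimum, moves by 0.4 kcal/mol, which counts as about the same, on the way from the gas phase into the SMD (solvation model based on density) continuum model of toluene, at B3LYP-D3(BJ)/def2-SVP, in electronic energy.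

That leaves the other end of the path, with O5 bearing the former H6 and C4 doubly bonded to C6. The step has a reaction energy between the minima at the two ends of the path, in electronic energy at B3LYP-D3(BJ)/def2-SVP in the gas phase that comes to -29.9 kcal/mol. The step shows a reaction energy between the minima at the two ends of the path, in electronic energy at ωB97M-V/def2-TZVP//B3LYP-D3(BJ)/def2-SVP in the gas phase that comes to -31.6 kcal/mol.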